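Question: for the step `CC(C)/[CH:4]=[S+:6]/[O-:2].C[C:7](C)=[CH:5]C(F)(F)F>>CC(C)[C@@H:4]1[S:6][O:2][C:7](C)(C)[C@@H:5]1C(F)(F)F`, how high is the barrier, how long are the two forming bonds at the transition state, and what kind of transition state is it?

The forecaster could see the structures, the bonds that change, the level and the medium, but it could see no number of the calculation. As drawn, from left to right, this step is a 1,3-dipolar cycloaddition of a sulfine (a thiocarbonyl oxide) to an alkene. Partner A is `CC(C)/[CH:4]=[S+:6]/[O-:2]`, which bears O2, C4 and S6, and partner B is `C[C:7](C)=[CH:5]C(F)(F)F`, which bears C5 and C7. As drawn, C4 carries an isopropyl group and is double-bonded to S6, which bears O2. S6 has a formal positive charge and O2 a formal negative one. C7 carries two methyl groups and is double-bonded to C5, which carries the trifluoromethyl group. The new bonds are C4-C5 and O2-C7, and they close a five-membered ring of C4, S6, O2, C7 and C5.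

The forecaster reasoned that the barrier would come from the loss of pi bonding and the distortion of both partners. It judged sulfines to be moderately reactive dipoles. It thought that partner B would not be strongly activated toward addition. From this it guessed a value for the barrier above the complex of the two partners. The forecaster reasoned, probably mistakenly, that the trifluoromethyl group would make C5 the electrophilic end of partner B; that end is more likely C7. The forecaster took C4 for the nucleophilic end of the dipole, probably also a mistake, as in a sulfine that end is more likely the oxygen; on these premises the C4-C5 contact should develop first and should be noticeably the shorter one. O2-C7 should lag and stay long, because C7 would have to pyramidalize against two methyl groups. The forecaster expected a clearly asynchronous geometry. Each contact should still lie well beyond a formed bond, with substantial pyramidalization expected at C4 and C5. The forecaster concluded that the transition state would be central.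

Now the calculation. The path has a single stage, and the saddle point has a single imaginary frequency of 384i cm-1. Of the stretching of the two forming bonds in the imaginary mode, C4-C5 makes up 51%. Take C4-C5: the optimised structure has a C4-C5 distance of 2.30 Å at the transition state. The forecast of 2.20 Å for C4-C5 is 0.10 Å shorter than the calculated value and counts as a hit. The oxygen side of the ring has an O2-C7 distance of 2.13 Å. The forecast of 2.50 Å for O2-C7 is 0.37 Å longer than the calculated value. The guess that C4-C5 would be the shorter contact does not hold. The closed ring has a C4-C5 distance of 1.56 Å at the product end of the path and an O2-C7 distance of 1.44 Å.

The energetics come next. Energies are given in electronic energy at ωB97M-V/def2-TZVP//B3LYP-D3(BJ)/def2-SVP in the gas phase, unless something else is named, and a barrier is counted from the complex of the two partners. On the orbital side, the gap from the HOMO of partner B to the LUMO of partner A at B3LYP-D3(BJ)/def2-SVP, 5.5 eV, is smaller than the gap from the HOMO of partner A to the LUMO of partner B at B3LYP-D3(BJ)/def2-SVP, 6.1 eV. Reshaping the partners comes at a cost, and the electronic distortion energy of partner A at B3LYP-D3(BJ)/def2-SVP in the gas phase, 15.1 kcal/mol, is larger than that of partner B, 10.3 kcal/mol. Set against this cost is an electronic interaction energy of -20.2 kcal/mol between the two distorted partners at the transition state at B3LYP-D3(BJ)/def2-SVP in the gas phase. The first of two barrier values is a barrier in electronic energy above the separated molecules at B3LYP-D3(BJ)/def2-SVP in the gas phase that comes to 5.1 kcal/mol. The second is a barrier in electronic energy above the complex of the two partners at ωB97M-V/def2-TZVP//B3LYP-D3(BJ)/def2-SVP in the gas phase that comes to 24.5 kcal/mol. The blind forecast of 22.0 kcal/mol for the barrier in electronic energy above the complex of the two partners at ωB97M-V/def2-TZVP//B3LYP-D3(BJ)/def2-SVP in the gas phase lies 2.5 kcal/mol under the calculated value. The step ends with a reaction energy of -26.1 kcal/mol in electronic energy between the minima at the two ends of the path at ωB97M-V/def2-TZVP//B3LYP-D3(BJ)/def2-SVP in the gas phase.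

What remains is the look of the transition state. The charges are IAO charges and the bond orders are of Wiberg's kind, in the IAO basis, at B3LYP-D3(BJ)/def2-SVP. The two contacts show a bond order of 0.35 for C4-C5 at the transition state and a bond order of 0.30 for O2-C7. Within the partners, the saddle point has a bond order of 1.35 for C4-S6, a bond order of 1.44 for C5-C7 and a bond order of 1.13 for S6-O2. At the transition state, C4-C5 and O2-C7 are about equally far along. That is less asynchronous than the forecaster expected. The two forming bonds have made 34% of their change in bond order on average at the transition state. The blind forecast that the transition state would be central does not hold: the transition state is early.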